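At the reactant end of the path, before any bond has started to change, the whole step lies in one open-chain molecule, and the labels on the left of the arrow can be traced into the ring on its right: `C[C:1](=[O:3])[N-:5][N+:9]#[C:4]c1ccc([N+](=O)[O-])cc1>>C[c:1]1[o:3][c:4](-c2ccc([N+](=O)[O-])cc2)[n:9][n:5]1`. The step drawn here, read from left to right, is a ring closure of an N-acyl nitrile imine to a 1,3,4-oxadiazole.

The reactant is best read atom by atom along its chain. O3 is joined by a double bond to C1, and C1 also carries a methyl group. C1 is joined by a single bond to N5, which bears a formal negative charge. N5 is joined to N9, which bears a formal positive charge. N9 is joined by a triple bond to C4. C4 carries an aryl ring, and that ring has a nitro group in the para position to C4. The reacting chain therefore runs O3, C1, N5, N9, C4, and its two ends are the atoms that meet.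

One new bond appears in this step: C4-O3 forms, and it closes the ring. The other three bonds that change are all present already in the reactant. C1-O3 drops to a single bond. N5-C1 rises to a double bond. C4-N9 goes from the triple bond of the reactant to a double bond. N5 and N9 stay joined to each other, so the two nitrogen atoms end up side by side in the product.

The product has a five-membered ring that contains one oxygen atom and two nitrogen atoms. Read around that ring, the atoms run O3, C4, N9, N5, C1. The methyl group remains on C1, next to O3 and N5. The aryl ring with its nitro group remains on C4, next to O3 and N9. The formal charges of N5 and N9 are gone from the product. Both sides of the arrow hold the same atoms, and the step is a rearrangement of one molecule into one molecule.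

At B3LYP-D3(BJ)/def2-SVP in the gas phase: electronic energies, counted from the minimum at the reactant end of the path; a bond's progress is the share made of its change in Wiberg bond order between the path's two ends. The step has a barrier of 5.8 kcal/mol and a reaction energy of -33.9 kcal/mol. The saddle point has C4-O3 at 2.32 Å (bond order 0.21). The 44 steps of its class, computed alike, have a median of 16% for how far the forming bond has come at the saddle point, and eight of ten lie between 16% and 17%; here it is 16%: this step lies at the lower edge of that span, within a point of its end. Up to a reaction energy of -31.9 kcal/mol, their median, these steps make up the more downhill half, with saddle points at a median of 16%; the other half at 17%: within a point of each other: in this class the two halves do not part; this step is of the more downhill half. Over 116 classes computed alike the classes' saddle points lie at a median of 27% in the most downhill third of the classes, by their median reaction energies (-107.7 kcal/mol to -31.9 kcal/mol), of 40% in the middle third and of 51% in the third at the uphill end (-6.0 kcal/mol to +37.8 kcal/mol); this step's class, at -31.9 kcal/mol, stands in the first third; for related steps textbooks know this direction, the more downhill the earlier the saddle point, as the Hammond postulate. A next step of this step's class has one point to allow for around the class's median: eight of ten or more of its steps keep within that. On the same geometries the more reliable ωB97M-V/def2-TZVP gives this step a reaction energy of -43.5 kcal/mol. At ωB97M-V/def2-TZVP the median reaction energy for this step's class would be about -41 kcal/mol in place of -31.9 kcal/mol.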